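What can be read off before any number is brought in? The reaction as drawn is `O=[C:6]=[CH:4]F.FC(F)(F)c1cccc([CH:8]=[O:2])c1>>O=[C:6]1[C@@H:4](F)[C@H:8](c2cccc(C(F)(F)F)c2)[O:2]1`. Two bonds form, C4-C8 and C6-O2. Fluorine sits directly on C4, an atom that takes part in one of these new bonds. The other member has the ketene `O=[C:6]=[CH:4]C(F)(F)F`, with a trifluoromethyl group on that same C4, and the aldehyde `O=Cc1cccc(C(F)(F)F)c1` is the same in both.

What should this one change do? The forecaster reasoned that attack of O2 on C6 would set the rate. The forecaster expected the trifluoromethyl group to make C6 more electrophilic by induction. Fluorine lone pairs should temper C6, and the forecaster thought the electron-poor aldehyde would pair poorly with that ketene. The size of the trifluoromethyl group should offset part of this. The forecaster concluded that the trifluoromethyl member would have the lower barrier by a gap it estimated.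

A word on the energies: unless something else is named, an energy here is an electronic energy at ωB97M-V/def2-TZVP on geometries from B3LYP-D3(BJ)/def2-SVP in the gas phase, and a barrier is counted from the separated molecules. The blind forecast that the trifluoromethyl member would have the lower barrier does not hold: the barrier in electronic energy above the separated molecules at ωB97M-V/def2-TZVP//B3LYP-D3(BJ)/def2-SVP in the gas phase for the fluoro member, 11.1 kcal/mol, is lower than that for the trifluoromethyl member, 22.5 kcal/mol. As to the size of the gap, the blind forecast of 3.0 kcal/mol for the gap by which the trifluoromethyl member would lie below the other, both barriers taken in electronic energy above the separated molecules at ωB97M-V/def2-TZVP//B3LYP-D3(BJ)/def2-SVP in the gas phase, came out 14.4 kcal/mol too large.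

How far apart do the two members stand? In the calculation, the barrier in electronic energy above the separated molecules at ωB97M-V/def2-TZVP//B3LYP-D3(BJ)/def2-SVP in the gas phase of the trifluoromethyl member lies 11.4 kcal/mol above that of the fluoro member.

What does each transition state look like, bond by bond and atom by atom? The bond orders are of Wiberg's kind, in the IAO basis and the charges are IAO charges, at B3LYP-D3(BJ)/def2-SVP. The group sits on C4. The bond to ask about next is C4-C8. In the optimised structures, C4-C8 at the transition state of the trifluoromethyl member, 2.40 Å, is shorter than that bond at the transition state of the fluoro member, 2.57 Å. The other new bond is C6-O2, which closes the ring. In the computed geometries, C6-O2 at the transition state of the trifluoromethyl member, 1.57 Å, is shorter than that bond at the transition state of the fluoro member, 1.76 Å.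

How do the two bonds of the trifluoromethyl member stand to each other? At the transition state of the trifluoromethyl member, C6-O2 is further along than C4-C8. And where on the path does each saddle point lie? The transition state of the fluoro member is early, and the transition state of the trifluoromethyl member is central.

What charges do the reacting atoms carry? Start with the atom that bears the group: the charge on C4 at the transition state of the trifluoromethyl member, -0.38 e, is more negative than that at the transition state of the fluoro member, -0.04 e. Its partner in the ketene comes next: the charge on C6 at the transition state of the trifluoromethyl member, 0.47 e, is more positive than that at the transition state of the fluoro member, 0.40 e. On the aldehyde side, the charge on C8 at the transition state of the fluoro member, 0.20 e, and that at the transition state of the trifluoromethyl member, 0.20 e, are about the same, and the charge on O2 at the transition state of the trifluoromethyl member, -0.32 e, is more positive than that at the transition state of the fluoro member, -0.35 e.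

Where does the step end? For the whole step, the reaction energy in electronic energy between the separate, relaxed molecules of the two sides at ωB97M-V/def2-TZVP//B3LYP-D3(BJ)/def2-SVP in the gas phase for the fluoro member, -41.7 kcal/mol, is lower than that for the trifluoromethyl member, -29.1 kcal/mol.

Does the C6-O2 distance at the transition state go along with the barrier in this pair?

In this pair the lower barrier in electronic energy above the separated molecules at ωB97M-V/def2-TZVP//B3LYP-D3(BJ)/def2-SVP in the gas phase goes with the longer C6-O2 distance at the transition state.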